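Study notes, one step: `CC(C)C[C:8](=[CH2:3])[CH2:7][S:4][C:6]#[N:2]>>CC(C)C[C:8]([CH2:3][N:2]=[C:6]=[S:4])=[CH2:7]`.

At first sight the forecaster pictured a cyclic transition state built from six atoms: S4, C6, N2, C3, C8 and C7. Reading the left side of the drawing: C7 carries S4, S4 carries C6, C6 is triply bonded to N2, and C8 holds the isobutyl group and the double bond to C3. On the right side N2 is bonded to C3, C6 stands between N2 and S4 with a double bond to each, and the alkene double bond now lies between C8 and C7. So N2-C3 forms and S4-C7 breaks, while C8-C3 drops to a single bond and C7-C8 rises to a double bond. As drawn, from left to right, this step is a [3,3]-sigmatropic rearrangement of an allylic cyanate or thiocyanate to an isocyanate or isothiocyanate.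

The forecaster reasoned that the isobutyl group on C8 would do little to the barrier, since C8 would only swap the neighbour holding its double bond. It thought sulfur would be a good leaving atom with long, weak bonds. It reasoned as well that the nitrogen end of the cyano group would be a soft nucleophilic terminus (mistakenly, since in a thiocyanate nitrogen is the harder end and sulfur the soft one), and that the bond reorganisation would be facile. Sulfur-carbon bonds should be long, so S4-C7 should be quite stretched at the transition state. The forecaster expected a shorter distance for N2-C3 between its smaller atoms. The forecaster judged the swap of a sulfur-carbon bond for a nitrogen-carbon bond to be moderately exothermic. The transition state should then be neither very early nor very late. The forecaster assumed a somewhat dissociative character with the breaking bond farther along than the forming one, and it concluded that the transition state would be central. The forecaster thought the barrier should be modest and reachable with mild heating.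

Now the calculation, beginning with the bond that breaks. The optimised reactant `[CH2:3]=[C:8]([CH2:7][S:4][C:6]#[N:2])CC(C)C` has an S4-C7 distance of 1.86 Å at the reactant end of the path. The saddle point has an S4-C7 distance of 2.60 Å at the transition state. The forecast of 2.45 Å for S4-C7 was 0.15 Å too short, which counts as a hit.

On the nitrogen side the end point is `[CH2:7]=[C:8]([CH2:3][N:2]=[C:6]=[S:4])CC(C)C`, with an N2-C3 distance of 1.43 Å at the product end of the path. The saddle point of the same path shows an N2-C3 distance of 2.13 Å at the transition state. On this distance, the forecast of 2.20 Å for N2-C3 was 0.07 Å too long, which counts as a hit.

How far has each bond come? For that question, bond orders are Wiberg bond orders in the IAO basis and charges are IAO charges, at B3LYP-D3(BJ)/def2-SVP. At the saddle point the calculation has an N2-C3 bond order of 0.32 at the transition state and an S4-C7 bond order of 0.32. N2-C3 stands at 32% of its change in bond order, and S4-C7 stands at 66% of its change in bond order. On average the two forming and breaking bonds stand at 49% of their change in bond order. On where the saddle point sits along the path, the blind forecast that the transition state would be central holds: this is a central transition state. S4-C7 is further along than N2-C3 at the transition state, with a synchronicity of 0.64 at the transition state. Along the path the bonds change in one stage.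

The sulfur end of the cyano unit carries a C6-S4 bond order of 1.52 at the transition state, and its nitrogen end carries an N2-C6 bond order of 2.40. Across C3, C8 and C7 the calculation has a C8-C3 bond order of 1.41 and a C7-C8 bond order of 1.50. Sulfur starts as S4 with a charge of 0.22 e at the reactant end of the path and reaches the saddle point as S4 with a charge of -0.01 e at the transition state. For nitrogen the two points are N2 with a charge of -0.23 e at the reactant end of the path and N2 with a charge of -0.30 e at the transition state.

Now the energies. Unless something else is named, barriers are counted from the minimum at the reactant end of the path and given in electronic energy, in the gas phase, at B3LYP-D3(BJ)/def2-TZVP//B3LYP-D3(BJ)/def2-SVP. Across the whole step there is a -5.8 kcal/mol reaction energy between the minima at the two ends of the path, in electronic energy at B3LYP-D3(BJ)/def2-TZVP//B3LYP-D3(BJ)/def2-SVP in the gas phase. The saddle point comes next. On the geometries optimised at B3LYP-D3(BJ)/def2-SVP, the saddle point's and those of the minima on both sides, the barrier in electronic energy above the minimum at the reactant end of the path in the gas phase comes to 19.3 kcal/mol at B3LYP-D3(BJ)/def2-SVP, 25.4 kcal/mol at M06-2X/6-31G(d), 26.7 kcal/mol at M06-2X/def2-TZVP, 27.6 kcal/mol at ωB97M-V/def2-TZVP and 20.0 kcal/mol at B3LYP-D3(BJ)/def2-TZVP. The blind forecast of 26.0 kcal/mol for the barrier in electronic energy above the minimum at the reactant end of the path at B3LYP-D3(BJ)/def2-TZVP//B3LYP-D3(BJ)/def2-SVP in the gas phase was 6.0 kcal/mol too high.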